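`[H]/N=[C:3](/C)[C:1](=C)[C:9](=C)[OH:2]`

C3 carries a methyl group and an imine nitrogen with its hydrogen, C1 carries a methylene end and sits between C3 and C9, and C9 carries a methylene end and the hydroxyl oxygen O2: `[H]/N=[C:3](/C)[C:1](=C)[C:9](=C)[OH:2]>>[H]/N=[C:3](/C)[OH:2].C=[C:9]=[C:1]=C`. Reading across the arrow, O2 leaves C9 and ends up on C3. So C3-O2 forms, C9-O2 and C1-C3 break, and C9-C1 rises to a double bond. The nitrogen fragment leaves with the hydroxyl group on C3, and the other four carbons remain as a chain of double bonds. At the transition state C3, C1, C9 and O2 form a ring of four atoms.

The forecaster reasoned that moving oxygen thermally through so tight a ring would have no favourable orbital pathway. It reasoned that turning C1 and C9 into linear centres would push the barrier up further. It judged that lone-pair help from nitrogen and oxygen would be unable to make up for this. The forecaster expected the oxygen transfer to drive the event. C9-O2 should stretch ahead of C1-C3, and O2 should swing toward C3. C1-C3 would break only once the new bond to C3 was largely made. The forecaster expected a late transition state from an uphill step, one close to the separated products. A single smooth stage was expected, with no hidden intermediate.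

Now to the calculation. For the energies, unless something else is named, an energy here is an electronic energy at B3LYP-D3(BJ)/def2-SVP in the gas phase, and a barrier is counted from the minimum at the reactant end of the path. For the bonds, bond orders are Wiberg bond orders in the IAO basis and charges are IAO charges.

Start with the bonds around O2 and the C1-C3 link: at 24% of the stretch of the path in which the bonds change the electronic energy at B3LYP-D3(BJ)/def2-SVP in the gas phase is 50.5 kcal/mol above the minimum at the reactant end of the path, with C3-O2 at 1.92 Å (bond order 0.19), C1-C3 at 1.54 Å (0.92), C9-O2 at 1.63 Å (0.85). Where does the transition state lie? The transition state lies at 60% of the stretch of the path in which the bonds change. Look again at C3-O2, C1-C3 and C9-O2: at 60% of the stretch of the path in which the bonds change the electronic energy at B3LYP-D3(BJ)/def2-SVP in the gas phase is 93.8 kcal/mol above the minimum at the reactant end of the path, with C3-O2 at 1.56 Å (bond order 0.70), C1-C3 at 1.69 Å (0.68), C9-O2 at 2.06 Å (0.30). The point at 60% of that stretch is not the path's end: its energy stands 63.4 kcal/mol above the minimum at the product end of the path. The calculation gives a reaction energy of 30.4 kcal/mol in electronic energy between the minima at the two ends of the path at B3LYP-D3(BJ)/def2-SVP in the gas phase.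

How far along is the transition state? The blind forecast that the transition state would be late does not hold: judged by how far the bond changes have come at the transition state, 56% on average (under 40% early, over 60% late), the transition state is central; the per cent of the stretch says where it lies on the way, which is another measure.

Do C1-C3 and C9-O2 change at once, or one after the other? The blind forecast that C9-O2 would change before C1-C3 along the path holds: along the path C1-C3 lags behind C9-O2. In the calculation, C9-O2 reaches half of its change at 49% of the stretch of the path in which the bonds change, and C1-C3 reaches half of its change at 71% of that stretch. As for the overall course, the blind forecast that the path would run in one stage holds: along the path the bonds change in one stage.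

How high is the climb? The calculation puts it at a barrier in electronic energy above the minimum at the reactant end of the path at ωB97M-V/def2-TZVP//B3LYP-D3(BJ)/def2-SVP in the gas phase that comes to 99.2 kcal/mol. Beside it stands a barrier in electronic energy above the minimum at the reactant end of the path at B3LYP-D3(BJ)/def2-SVP in the gas phase that comes to 93.8 kcal/mol. The blind forecast of 56.0 kcal/mol for the barrier in electronic energy above the minimum at the reactant end of the path at B3LYP-D3(BJ)/def2-SVP in the gas phase lies 37.8 kcal/mol under the calculated value.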